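The bonds to make and break are read off `CC(=O)O/[CH:7]=[CH:4]/[CH:9]=[CH2:3].C[C:1](c1ccccc1)=[S:2]>>CC(=O)O[C@@H:7]1[CH:4]=[CH:9][CH2:3][S:2][C@:1]1(C)c1ccccc1`: C7-C1 forms, C3-S2 forms, and C1-S2 drops to a single bond. As drawn, from left to right, this step is a hetero-Diels-Alder reaction of a diene with a thiocarbonyl compound. The diene `[CH2:3]=[CH:9]/[CH:4]=[CH:7]/OC(C)=O` is buta-1,3-dienyl acetate, a chain of four carbons running C7, C4, C9, C3, with double bonds between C7 and C4 and between C9 and C3. C7 carries one hydrogen and the acetate oxygen, and C3 is a methylene end with two hydrogens. The thioketone `C[C:1](=[S:2])c1ccccc1` is the sulfur analogue of acetophenone: C1 carries a methyl group and a phenyl ring and is double-bonded to S2. On the product side stands one molecule, `CC(=O)O[C@@H:7]1[CH:4]=[CH:9][CH2:3][S:2][C@:1]1(C)c1ccccc1`, a six-membered ring of C7, C4, C9, C3, S2 and C1 with sulfur as its one heteroatom. No pair of bonded atoms comes apart; what is gone is double-bond character. C7-C4 drops to a single bond, C9-C3 drops to a single bond, and C4-C9 rises to a double bond, the one double bond of the ring. In the product, C7 holds hydrogen, the acetate oxygen, C4 and C1. C1 holds the methyl group, the phenyl ring, S2 and C7. C3 is a methylene between C9 and S2. C7 and C1 are both drawn as stereocentres with a set configuration. Each reaction energy is taken between the separate, relaxed molecules of the two sides; both levels are run on one set of geometries, from B3LYP-D3(BJ)/def2-SVP; the comparison is of electronic energies in the gas phase. The reaction energy of this step is -32.8 kcal/mol at B3LYP-D3(BJ)/def2-SVP, -37.2 kcal/mol at ωB97M-V/def2-TZVP: the reaction energy shifts by -4.4 kcal/mol. Within the class, over 160 counted steps, the median shift is -3.8 kcal/mol, with eight of ten between -5.9 kcal/mol and -1.6 kcal/mol; this step, one of those counted, lies inside that span. On a further step of the class, take 3.8 kcal/mol off the value at B3LYP-D3(BJ)/def2-SVP, and the result estimates that step's reaction energy at ωB97M-V/def2-TZVP, usually to within 2.2 kcal/mol, that span's farthest reach from its median; the margin tells how well the one level can stand in for the other in this class, not how accurate either is; the margin, 2.2 kcal/mol, is more than half of the median's 3.8 kcal/mol: the rule tells which way the reaction energy shifts rather than by how much. On this step: -32.8 kcal/mol less 3.8 kcal/mol gives -36.6 kcal/mol; the calculation at ωB97M-V/def2-TZVP has -37.2 kcal/mol, 0.6 kcal/mol away, inside the margin; if the 3.8 kcal/mol is left out, the gap comes to 4.4 kcal/mol.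

How often such an estimate holds was counted on some computed cases of the class; for further cases it may hold less often.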